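`COc1ccc([C:5]2=[CH:3][CH2:7][C:1](=[O:4])[CH2:6]2)cc1>>COc1ccc([C:5]([CH:3]=[CH2:7])=[CH2:6])cc1.[C-:1]#[O+:4]`

`Cl[C:5]1=[CH:3][CH2:7][C:1](=[O:4])[CH2:6]1>>[O+:4]#[C-:1].Cl[C:5]([CH:3]=[CH2:7])=[CH2:6]`

Each of the two reactions drawn here, read from left to right, is a cheletropic loss of carbon monoxide from a cyclic ketone to a diene.

The single change between the two structures is the group on C5: the 4-methoxyphenyl member carries a 4-methoxyphenyl ring there, the chloro member a chlorine atom. Each reactant is a five-membered ring with one ketone carbonyl and one carbon-carbon double bond. The carbonyl carbon C1 bears O4 and is bonded to the two methylene carbons C6 and C7; C7 is bonded to C3, C3 is doubly bonded to C5, and C5 is bonded to C6. In both reactions two bonds break, C7-C1 and C6-C1. C7-C3 rises to a double bond, C5-C6 rises to a double bond and C1-O4 rises to a triple bond, while C3-C5 drops to a single bond. C5, the atom that holds the changed group, is no end of a breaking bond; it stands next to C6, which loses its bond to C1, and it belongs to both C3-C5 and C5-C6. The bond from C5 to the group is drawn alike on both sides. The products of each reaction are carbon monoxide, formed from C1 and O4, and an open-chain diene with the carbon chain C6, C5, C3, C7, in which the group stands on the inner carbon C5.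

No lower barrier is named where the two lie within 1.0 kcal/mol; one set of geometries, from the gas phase, serves both media; electronic energy and the level B3LYP-D3(BJ)/def2-SVP apply to every barrier here; either member's barrier starts from the reactant at its lowest located minimum.

For the 4-methoxyphenyl member the barrier in the gas phase is 55.3 kcal/mol, for the chloro member it is 53.4 kcal/mol: the two lie 1.9 kcal/mol apart, and the chloro member has the lower barrier.

In a conductor-like polarizable continuum model of toluene the barrier is 56.6 kcal/mol for the 4-methoxyphenyl member and 54.5 kcal/mol for the chloro member; the chloro member's is the lower by 2.1 kcal/mol.

The 4-methoxyphenyl member's barrier moves by +1.3 kcal/mol from the gas phase to the conductor-like model of toluene, the chloro member's by +1.1 kcal/mol; taken as the chloro member's barrier less the 4-methoxyphenyl member's, the gap is -1.9 kcal/mol in the gas phase and -2.1 kcal/mol in the conductor-like model of toluene, a move of 0.2 kcal/mol.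

Among 320 counted pairs that 264 reactions of the class form, a barrier's move has a median size of 1.1 kcal/mol, a gap's move one of 0.1 kcal/mol, and eight of ten gaps move by no more than 0.3 kcal/mol; the order that is called in the gas phase, in 131 pairs, stands in the conductor-like model of toluene in 122, is turned round in none and is too close to call in 9; this pair is one of those counted.

Turning to a further pair of the class, the gap in the conductor-like model of toluene is estimated as the gap in the gas phase, plus or minus 0.3 kcal/mol in eight cases of ten; against a gap's 0.1 kcal/mol, a barrier's own median move is 1.1 kcal/mol: twice as much or more; the 0.3 kcal/mol comes from the spread of the gaps' moves and says nothing of the error of the continuum model.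

This pair's own move of the gap, 0.2 kcal/mol, lies within the 0.3 kcal/mol that covers eight cases of ten; the pair's order holds: the chloro member has the lower barrier in the gas phase and in the conductor-like model of toluene.

How often such an estimate holds was counted on some computed cases of the class; for further cases it may hold less often.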